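Notes to self, on one step. Start with what the forecaster could see: the structures, the bonds that change, the level, the medium and what was asked. Every number of the calculation stayed hidden from it.

The step as drawn is `[CH2:4]=[NH+:9][CH2-:5].CC(=O)OC[C:7]#[C:1]C>>CC(=O)OC[C:7]1=[C:1](C)[CH2:4][NH:9][CH2:5]1`. As drawn, from left to right, this step is a 1,3-dipolar cycloaddition of an azomethine ylide to an alkyne. Partner A is `[CH2:4]=[NH+:9][CH2-:5]`, which bears C4, C5 and N9, and partner B is `C[C:1]#[C:7]COC(C)=O`, which bears C1 and C7. Reading the drawing: C4 and C5 are the two carbon ends on either side of N9, C1 bears a methyl group, and C7 bears a methylene that carries the ester group. Two bonds form, C4-C1 and C5-C7, and the product is a ring of five atoms with C1-C7 as its double bond.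

The forecaster reasoned that the ylide was an exceptionally reactive dipole, with high-lying frontier orbitals and no stabilizing substituents. It reasoned that the alkyne had no strong electronic activation, since neither group on it conjugated with the triple bond. From these two points the forecaster inferred a figure for the barrier above the complex. The forecaster judged that the dipole was the nucleophilic partner and that the ester group made C7 a little more electron-poor than C1. It guessed a distance for each forming bond, with C5-C7 somewhat shorter than C4-C1 and both far from their final single-bond lengths. The forecaster concluded that the barrier and a strongly exothermic ring closure should make the transition state early.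

Now the calculation. The setting, unless another is named: electronic energy, ωB97M-V/def2-TZVP//B3LYP-D3(BJ)/def2-SVP, the gas phase, with a barrier measured from the complex of the two partners. For the climb to the saddle point, the calculation gives a barrier that comes to 10.0 kcal/mol in electronic energy above the complex of the two partners at ωB97M-V/def2-TZVP//B3LYP-D3(BJ)/def2-SVP in the gas phase. The blind forecast of 10.0 kcal/mol for the barrier in electronic energy above the complex of the two partners at ωB97M-V/def2-TZVP//B3LYP-D3(BJ)/def2-SVP in the gas phase is exactly the calculated value and counts as a hit. Over the whole step there is a -78.1 kcal/mol reaction energy in electronic energy between the minima at the two ends of the path at ωB97M-V/def2-TZVP//B3LYP-D3(BJ)/def2-SVP in the gas phase. The cost of distortion comes next: the electronic distortion energy of partner A at B3LYP-D3(BJ)/def2-SVP in the gas phase, 4.4 kcal/mol, is smaller than that of partner B, 6.8 kcal/mol. Against it stands an electronic interaction energy of -12.3 kcal/mol between the two distorted partners at the transition state at B3LYP-D3(BJ)/def2-SVP in the gas phase.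

On to the geometry. The saddle point has a single imaginary frequency of 251i cm-1, and the path has a single stage. The optimised structure has a C4-C1 distance of 2.49 Å at the transition state. The forecast of 2.28 Å for C4-C1 is 0.21 Å shorter than the calculated value. For the other new bond, the structure has a C5-C7 distance of 2.54 Å. The forecast of 2.20 Å for C5-C7 is 0.34 Å shorter than the calculated value. Side by side, C5-C7 at the transition state, 2.54 Å, is longer than C4-C1, 2.49 Å. In the finished ring the calculation has a C4-C1 distance of 1.51 Å at the product end of the path and a C5-C7 distance of 1.51 Å.

Then the electrons. Charges are IAO charges and bond orders are Wiberg bond orders in the IAO basis, at B3LYP-D3(BJ)/def2-SVP. The frontier orbitals give this direction: the gap from the HOMO of partner A to the LUMO of partner B at B3LYP-D3(BJ)/def2-SVP, 4.6 eV, is smaller than the gap from the HOMO of partner B to the LUMO of partner A at B3LYP-D3(BJ)/def2-SVP, 7.2 eV. As for charge flow, partner A has given up 0.13 e of charge at the transition state, and partner B has taken up 0.13 e of charge at the transition state. The bonds being made stand at C4-C1 with a bond order of 0.20 at the transition state and C5-C7 with a bond order of 0.18. The old bonds stand at C1-C7 with a bond order of 2.58, C4-N9 with a bond order of 1.37 and N9-C5 with a bond order of 1.36. The two forming bonds have made 19% of their change in bond order on average. On where the saddle point stands along the path, the blind forecast that the transition state would be early holds: the saddle point is early.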